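`Br[c:8]1[cH:9][cH:4]o[cH:2]1.C[C:1](c1ncco1)=[S:6]`

The ring of atoms in which the bonds change has six members, C1, C2, C8, C9, C4 and S6, and the drawing of the step holds them all: `Br[c:8]1[cH:9][cH:4]o[cH:2]1.C[C:1](c1ncco1)=[S:6]>>C[C@@:1]1(c2ncco2)[C@@H:2]2O[C@@H:4]([CH:9]=[C:8]2Br)[S:6]1`. As drawn, from left to right, this step is a hetero-Diels-Alder reaction of a diene with a thiocarbonyl compound. On the left stand two separate molecules. One is a furan, a five-membered ring of four carbons and one oxygen, with a bromine on C8 and hydrogens on C2, C9 and C4. Its diene is the stretch C2, C8, C9, C4, and C2 and C4 are the two carbons joined to the ring oxygen. The other molecule is the thiocarbonyl compound: C1 is double-bonded to S6 and carries a methyl group and an oxazole ring, attached through the oxazole carbon that lies between its nitrogen and its oxygen. On the right stands one molecule, a bicycle in which the furan oxygen bridges C2 and C4, and C1 with S6 forms a second bridge between the same two carbons. Two bonds are new there: C2-C1 forms between a furan carbon and the thiocarbonyl carbon, and C4-S6 forms between the other furan carbon and sulfur. No bond breaks outright as drawn. Three double bonds are gone: C2-C8 drops to a single bond, C9-C4 drops to a single bond, and C1-S6 drops to a single bond. C8-C9 rises to a double bond. In this class two molecules become one; everything here is at B3LYP-D3(BJ)/def2-SVP in the gas phase, the geometries and harmonic frequencies too; a reaction energy here is the product side's energy less the reactant side's, taken between the separate, relaxed molecules of the two sides. This step's reaction energy is -7.2 kcal/mol in electronic energy and -4.5 kcal/mol with zero-point energy: a correction of +2.7 kcal/mol. The correction is a change in zero-point energy, the energy that every vibration keeps even at absolute zero: two molecules end as one, so free motion has turned into further vibrations, and the product side holds more zero-point energy. Over 30,156 computed steps of every class in which two molecules become one (up to 28 non-hydrogen atoms), the median of the corrections is +4.5 kcal/mol and four in five fall between +3.4 kcal/mol and +5.6 kcal/mol; so the rule by the count of molecules reads, for a step of no known class: its electronic reaction energy plus 4.5 kcal/mol, with 1.1 kcal/mol as the margin. That count is mostly of cycloadditions, though, and a whole class of any kind can lie outside its margin. For the 160 steps counted in this class alone the correction has a median of +3.9 kcal/mol and spans +3.1 kcal/mol to +4.7 kcal/mol in four cases of five; the step told here stands under that range. The class's rule gives a further step's reaction energy with zero-point energy as its electronic reaction energy plus 3.9 kcal/mol, and its margin is 0.8 kcal/mol, that range's farthest reach from its median, which covers at least four in five of the counted steps; it is the correction's spread that the margin measures: how accurate the reaction energy is at this level is another matter. On this step the rule by the count of molecules gives -2.7 kcal/mol against -4.5 kcal/mol computed: 1.8 kcal/mol apart, outside the count's margin of 1.1 kcal/mol. Worked with the class's median, -7.2 kcal/mol plus 3.9 kcal/mol comes to -3.3 kcal/mol, which lies 1.2 kcal/mol from the computed -4.5 kcal/mol, outside the class's margin of 0.8 kcal/mol; of the two the class's rule lands nearer.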